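Start with the drawing, and look at which groups sit on the reacting atoms: `C/[N:9]=[C:2](\C1CC1)[N-:5][N+:3]#[C:6]C1CC1>>C[n:9]1[c:2](C2CC2)[n:5][n:3][c:6]1C1CC1`. N9 carries a methyl group and is doubly bonded to C2. C2 carries a cyclopropyl group, and C6 carries the second cyclopropyl group. N5 bears the formal negative charge, N3 bears the formal positive charge, and N3 is triply bonded to C6. Follow the chain from N9 through C2 and N5 and N3 to C6. What are you looking at? The step drawn here, read from left to right, is a ring closure of an N-imidoyl nitrile imine to a 4H-1,2,4-triazole. The product holds a five-membered ring. Which bond has to form? C6-N9 forms and joins the two ends of that chain, and you find no bond that breaks.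

Now go to the saddle point. The calculation locates one with a single imaginary frequency of 186i cm-1, and there you find C6-N9 measuring 2.50 Å at the transition state. Compare that with C6-N9 measuring 1.38 Å at the product end of the path. Bond orders are Wiberg bond orders in the IAO basis and charges are IAO charges, at B3LYP-D3(BJ)/def2-SVP. How far has the new bond come? The structure has a C6-N9 bond order of 0.17 at the transition state, and C6-N9 has made 10% of its change in bond order. And the three neighbouring bonds? Here you read an N5-C2 bond order of 1.14, a C6-N3 bond order of 2.20 and a C2-N9 bond order of 1.70. Where does that place the saddle point on the path? This is an early transition state, and the path runs in one stage.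

What happens to the charges on the two closing atoms? The calculation has C6 with a charge of 0.04 e at the reactant end of the path and C6 with a charge of 0.11 e at the transition state. Opposite it stands N9 with a charge of -0.38 e at the reactant end of the path and N9 with a charge of -0.36 e at the transition state.

How high is the climb? What follows is electronic energy with zero-point energy at ωB97X-D/def2-TZVP on geometries from B3LYP-D3(BJ)/def2-SVP in the gas phase, with each barrier counted from the reactant at its lowest located minimum, wherever nothing else is named. The barrier in electronic energy with zero-point energy above the reactant at its lowest located minimum in the gas phase, always with the saddle point and the minima on both sides as optimised at B3LYP-D3(BJ)/def2-SVP, comes to 3.5 kcal/mol at B3LYP-D3(BJ)/def2-SVP, 3.5 kcal/mol at B3LYP/6-31G(d), 3.3 kcal/mol at M06-2X/6-311+G(d,p), 3.9 kcal/mol at M06-2X/def2-TZVP and 2.9 kcal/mol at ωB97X-D/def2-TZVP. And where does the step end? It ends with a -60.4 kcal/mol reaction energy at ωB97X-D/def2-TZVP//B3LYP-D3(BJ)/def2-SVP in the gas phase, in electronic energy with zero-point energy, between the reactant and the product, each at its lowest located minimum.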